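`O=[c:2]1[o:7][c:6](-c2cccc(-c3ccccc3Cl)c2)[n:8][s:1]1`

Given the reaction below, which bonds change, and how high is its barrier?

An exocyclic oxygen stands on C2 and an aryl group stands on C6 in the reaction as drawn, `O=[c:2]1[o:7][c:6](-c2cccc(-c3ccccc3Cl)c2)[n:8][s:1]1>>O=[C:2]=[O:7].Clc1ccccc1-c1cccc([C:6]#[N+:8][S-:1])c1`.

As drawn, from left to right, this step is a loss of carbon dioxide from a 1,3,4-oxathiazol-2-one to a nitrile sulfide.

The reactant `O=[c:2]1[o:7][c:6](-c2cccc(-c3ccccc3Cl)c2)[n:8][s:1]1` holds a five-membered ring that runs S1, C2, O7, C6, N8 and back to S1. C2 is a carbonyl carbon: it carries the exocyclic oxygen, and its two ring neighbours are S1 and O7. C6 stands between O7 and N8 and bears the aryl group. That group is a benzene ring bonded to C6; meta to C6 it carries a second benzene ring, and this second ring has a chlorine ortho to the bond between the two rings. N8 and S1 are bonded to each other and carry no substituent.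

Two bonds break, C6-O7 and S1-C2, and both lie in the ring. The ring opens at these two places and leaves two molecules. One is `O=[C:2]=[O:7]`, carbon dioxide, in which C2-O7 rises to a double bond and C2 bears two oxygens and nothing else. The other is `Clc1ccccc1-c1cccc([C:6]#[N+:8][S-:1])c1`, an open chain of three reacting atoms. In it C6-N8 is drawn as a triple bond, N8 bears a formal positive charge, and S1 is the end of the chain with a formal negative charge. C6 still bears the aryl group.

Barriers from the reactant at its lowest located minimum, in electronic energy, in the gas phase, on geometries optimised at B3LYP-D3(BJ)/def2-SVP.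

40.5 kcal/mol at M06-2X/def2-TZVP, 41.6 kcal/mol at ωB97M-V/def2-TZVP: this step's barrier moves by +1.1 kcal/mol between the two.

Its class, 170 steps computed alike, has a median of +1.1 kcal/mol for that change, with eight of ten from +0.7 kcal/mol to +1.2 kcal/mol: this step lies inside that span.

The barrier at M06-2X/def2-TZVP with the class's median added came within 0.4 kcal/mol of the barrier at ωB97M-V/def2-TZVP in eight of ten or more of these steps: allow for as much on a next step of the class.

For this step the sum is 41.6 kcal/mol and the barrier at ωB97M-V/def2-TZVP 41.6 kcal/mol: 0.0 kcal/mol apart, within the allowance; without the median added the miss is 1.1 kcal/mol; this step is one of the 170 steps counted.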